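Stand with me at the reactant end of the path, and read what is on the board: `CC(=O)[CH:6]=[N+:5]=[N-:4].CS(=O)(=O)/[N:7]=[CH:1]/C>>CC(=O)[C@@H:6]1[N:5]=[N:4][N:7](S(C)(=O)=O)[C@H:1]1C`. As drawn, from left to right, this step is a 1,3-dipolar cycloaddition of a diazo compound to an imine.

Go through the left side atom by atom, and you will see what the drawing asks of each one. In the diazo compound the chain runs from N4 through N5 to C6. N4 bears a formal negative charge, N5 a formal positive charge, and C6 carries one hydrogen and a carbonyl group. In the imine, C1 is double-bonded to N7; C1 carries a methyl group and one hydrogen, and N7 carries the methanesulfonyl group.

Now turn to the right side. Count the atoms and you will find that nothing leaves and nothing is added. You see C6 bonded to C1 and N4 bonded to N7, and both formal charges are gone. So two bonds form, C6-C1 and N4-N7, and the product has a ring of five atoms: C6, N5, N4, N7 and C1. The new ring carries the carbonyl group on C6, the methyl group on C1 and the methanesulfonyl group on N7. Walk round it and you can read off what else the drawing demands. C6-N5 drops to a single bond, and C1-N7 drops to a single bond. N5-N4 is drawn as a double bond on both sides of the arrow.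

Barriers are counted from the complex of the two partners; unless something else is named they are given in electronic energy, in the gas phase, at B3LYP-D3(BJ)/def2-SVP. Bond orders are Wiberg bond orders in the IAO basis. Now put your eye on C6 and C1, and on N4 and N7. 3% into the stretch of the path in which the bonds change, the electronic energy at B3LYP-D3(BJ)/def2-SVP in the gas phase stands at 11.2 kcal/mol above the complex of the two partners; C6-C1 is 2.54 Å long (bond order 0.08), N4-N7 is 2.69 Å long (0.03).

Where does the transition state lie? The transition state comes at 38% of the stretch of the path in which the bonds change. And how high does it stand? The calculation gives a 23.2 kcal/mol barrier in electronic energy above the complex of the two partners at B3LYP-D3(BJ)/def2-SVP in the gas phase. Beside it stands a 22.6 kcal/mol barrier in electronic energy above the complex of the two partners at ωB97M-V/def2-TZVP//B3LYP-D3(BJ)/def2-SVP in the gas phase.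

How far have the two forming bonds come at that saddle point? The two forming bonds have made 38% of their change in bond order at the transition state, on average: by that measure (under 40% early, over 60% late) it is early; where it lies on the way, in per cent of the stretch, is another measure. Which of them has come further there? At the transition state, C6-C1 is further along than N4-N7. Do C6-C1 and N4-N7 change together, or one after the other? Along the path N4-N7 lags behind C6-C1. Where does each of them reach half of its change? C6-C1 reaches half of its change at 36% of the stretch of the path in which the bonds change, and N4-N7 reaches half of its change at 66% of that stretch. The path has a single stage.

Now return to C6-C1 and N4-N7, the two bonds of the new ring. 99% into the stretch of the path in which the bonds change, the electronic energy at B3LYP-D3(BJ)/def2-SVP in the gas phase stands at 7.1 kcal/mol above the complex of the two partners; C6-C1 is 1.54 Å long (bond order 0.96), N4-N7 is 1.48 Å long (0.97).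

The point at 99% of that stretch is not the path's end: its energy stands 7.3 kcal/mol above the minimum at the product end of the path. In the calculation the step has a reaction energy in electronic energy between the minima at the two ends of the path at B3LYP-D3(BJ)/def2-SVP in the gas phase that comes to -0.2 kcal/mol.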